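Take a look at the step on the board, read from left to right: `FC(F)(F)c1c[c:1]([N:7]=[N+:2]=[N-:4])[n:3]cn1>>FC(F)(F)c1c[c:1]2[n:7][n:2][n:4][n:3]2cn1`. As drawn, from left to right, this step is an azide-tetrazole ring closure.

What sits at the reacting atoms? C1 carries the azide chain, bonded through N7; N2 is the middle nitrogen of that chain, and N4 stands at its end. Next to C1 lies the ring nitrogen N3. On its other side, C1 has a ring carbon bearing hydrogen, and the neighbouring ring carbon carries the trifluoromethyl group.

What is the molecule on the left, then? It is a pyrimidine with two substituents, the azide and the trifluoromethyl group. Its formal charges stand in the azide chain, plus on N2 and minus on N4.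

And on the right? The product is a fused bicycle with no formal charges: the six-membered ring shares an edge with a five-membered tetrazole ring of four nitrogens and one carbon.

Which bond is new? N3-N4 forms, closing the ring C1, N7, N2, N4, N3. Which bond is gone? The drawing loses none. Written with alternating bonds, C1-N7 rises to a double bond and N2-N7 drops to a single bond. N3 is bonded to C1, N4 and a ring carbon bearing hydrogen.

Reaction energies are differences between the reactant and the product, each at its lowest located minimum; the energies are electronic, in the gas phase; only the level of the energy changes: the geometries are those of B3LYP-D3(BJ)/def2-SVP. This step's reaction energy is 4.8 kcal/mol at B3LYP-D3(BJ)/def2-SVP and -0.3 kcal/mol at ωB97M-V/def2-TZVP; that is a shift of -5.1 kcal/mol; so the reaction energy changes sign with the level. For this class (401 counted steps), the shift has its median at -5.7 kcal/mol; -6.2 kcal/mol to -5.1 kcal/mol holds eight of ten; among those counted, this step lies at the upper end of that span. For a further step in this class, the estimate of the reaction energy at ωB97M-V/def2-TZVP is the value at B3LYP-D3(BJ)/def2-SVP less 5.7 kcal/mol, allowing 0.6 kcal/mol, as far as that span reaches from the median; it is the shift's spread that the margin measures: how near either level comes to the true value is another matter. For this step the rule yields 4.8 kcal/mol less 5.7 kcal/mol, that is -0.9 kcal/mol, where ωB97M-V/def2-TZVP gives -0.3 kcal/mol; 0.6 kcal/mol apart, inside the margin.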